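Bonds to make and break, labels as in `C[NH:9][C:2](=O)[O:8][CH:6]=O>>C[NH:9][CH:6]=O.O=[C:2]=[O:8]`: N9-C6 forms, C6-O8 and C2-N9 break, C2-O8 rises to a double bond. What changes in this step is this: a carbon-nitrogen bond forms, a carbon-nitrogen bond breaks, a carbon-oxygen bond breaks and a carbon-oxygen single bond becomes a double bond; the class of this step holds steps that start from one molecule, taken from two public data sets and computed anew, that share one pattern of such changes with it. The class takes in which changing bonds share an atom and leaves out all else in a structure; in size the members go up to 10 non-hydrogen atoms. Now the drawing itself, for when I come back to this. The reactant is an open chain with a carbamate end and a formate end, joined through O8. N9 carries a methyl group and one hydrogen, and it is bonded to C2, a carbonyl carbon. C2 has its own doubly bonded oxygen, and its other neighbour is O8, the bridging oxygen between C2 and C6. C6 is a formyl carbon, with one hydrogen and one doubly bonded oxygen. Along the chain, C2 and O8 stand between N9 and C6. At the saddle point, N9, C2, O8 and C6 make a ring of four atoms. New on the product side: N9 now bears C6 in place of C2, giving methylformamide, where C6 holds its hydrogen, its oxygen and N9. C2 comes away as carbon dioxide, with O8 as its second doubly bonded oxygen. Barriers from the minimum at the reactant end of the path, in electronic energy, in the gas phase, on geometries optimised at B3LYP-D3(BJ)/def2-SVP. This step's barrier is 34.4 kcal/mol at B3LYP-D3(BJ)/def2-SVP and 33.4 kcal/mol at ωB97M-V/def2-TZVP: it moves by -1.0 kcal/mol. For that change the class's median is +1.0 kcal/mol over 128 steps computed alike; eight of ten lie between -1.4 kcal/mol and +4.9 kcal/mol; this step lies inside that span. The allowance, 3.9 kcal/mol, is larger than the class's median move, +1.0 kcal/mol: on a next step of this class computed alike expect the barrier at ωB97M-V/def2-TZVP within 3.9 kcal/mol of the barrier at B3LYP-D3(BJ)/def2-SVP with the median added, as in eight of ten or more of these steps; on a single step the median may bring the sum nearer or take it further off. If nothing is added, this step's barrier at B3LYP-D3(BJ)/def2-SVP is 1.0 kcal/mol off the one at ωB97M-V/def2-TZVP; with the median added the sum reads 35.4 kcal/mol and misses by 2.0 kcal/mol: within the allowance; here the barrier at B3LYP-D3(BJ)/def2-SVP taken as it is lies nearer than the sum. This step is one of the 128 steps counted.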